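Here is what we have on the board: `C[N+:9]([B-:2](F)(F)[CH2:8][C:4](C#N)=[CH2:3])=[CH2:1]>>C[N:9]([B:2](F)F)[CH2:1][CH2:3][C:4](C#N)=[CH2:8]`. Let us read the left side slowly. B2 carries two fluorines and is bonded to N9 and to C8. N9 carries a methyl group and is double-bonded to the methylene end C1; N9 has a formal positive charge, and B2 has a formal negative charge. C8 is a methylene joined to C4, C4 bears the cyano group, and C4 is double-bonded to the methylene end C3. Comparing the two sides, we see that C3-C1 forms and C8-B2 breaks. In the same step, C4-C8 rises to a double bond, while C3-C4 and N9-C1 each drop to a single bond. As drawn, from left to right, this step is a transfer of the allyl group from boron to the imine carbon within the adduct of an allylborane with an imine, over a ring of six, giving an aminoborane.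

So what do we want to know? How high is the barrier at this saddle point? From which point do we count it? What becomes of the number when the structures stay as they are and the level of theory changes?

We fix our terms now: the setting, unless another is named: electronic energy, ωB97M-V/def2-TZVP//B3LYP-D3(BJ)/def2-SVP, the gas phase, with a barrier measured from the reactant at its lowest located minimum. With those terms, the calculation finds a barrier that comes to 15.0 kcal/mol above the reactant at its lowest located minimum, in electronic energy at ωB97M-V/def2-TZVP//B3LYP-D3(BJ)/def2-SVP in the gas phase.

Now let us take up the starting point of the count. The reactant is a single molecule on the board, and its lowest minimum is one place to start. The minimum at the reactant end of the path is a starting point of its own. From there, we get a barrier that comes to 11.4 kcal/mol above the minimum at the reactant end of the path, in electronic energy at ωB97M-V/def2-TZVP//B3LYP-D3(BJ)/def2-SVP in the gas phase.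

The next question on the board is the level of theory. Keeping the structures of the saddle point and of the minima on both sides as B3LYP-D3(BJ)/def2-SVP gave them, the barrier in electronic energy above the reactant at its lowest located minimum in the gas phase is 10.4 kcal/mol at B3LYP-D3(BJ)/def2-SVP, 9.8 kcal/mol at B3LYP-D3(BJ)/6-31G(d), 12.3 kcal/mol at B3LYP-D3(BJ)/def2-TZVP, 14.4 kcal/mol at ωB97X-D/def2-TZVP and 15.0 kcal/mol at ωB97M-V/def2-TZVP. Let us set these one at a time against the level that produced the geometries. In the calculation, with B3LYP-D3(BJ)/def2-SVP as the reference, B3LYP-D3(BJ)/6-31G(d)//B3LYP-D3(BJ)/def2-SVP moves the barrier, counted from the reactant at its lowest located minimum, by no more than 0.6 kcal/mol, in electronic energy in the gas phase: the two values count as about the same. Likewise, with B3LYP-D3(BJ)/def2-SVP as the reference, B3LYP-D3(BJ)/def2-TZVP//B3LYP-D3(BJ)/def2-SVP gives a barrier, counted from the reactant at its lowest located minimum, that is 1.9 kcal/mol higher, in electronic energy in the gas phase. Finally, with B3LYP-D3(BJ)/def2-SVP as the reference, ωB97X-D/def2-TZVP//B3LYP-D3(BJ)/def2-SVP gives a barrier, counted from the reactant at its lowest located minimum, that is 4.0 kcal/mol higher, in electronic energy in the gas phase.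

Where does the step lead? We note a reaction energy that comes to -24.0 kcal/mol between the minima at the two ends of the path, in electronic energy at ωB97M-V/def2-TZVP//B3LYP-D3(BJ)/def2-SVP in the gas phase. We also note a reaction energy that comes to -23.4 kcal/mol between the minima at the two ends of the path, in electronic energy at B3LYP-D3(BJ)/def2-SVP in the gas phase.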